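`F[C:9](=[CH2:2])[CH:7]=[O:5].C1C[CH:6]=[CH:8]O1>>F[C:9]1=[CH:7][O:5][C@H:6]2CCO[C@H:8]2[CH2:2]1`

`CC[C:9](=[CH2:2])[CH:7]=[O:5].C1C[CH:6]=[CH:8]O1>>CC[C:9]1=[CH:7][O:5][C@@H:6]2CCO[C@@H:8]2[CH2:2]1`

Each of the two reactions drawn here, read from left to right, is a hetero-Diels-Alder reaction of a heterodiene with an alkene.

The fluoro member and the ethyl member share the same alkene partner and the same four-atom heterodiene frame. The alkene partner is a cyclic enol ether: a five-membered ring with one oxygen and a double bond between C6 and C8, where C8 carries the ring oxygen. The heterodiene is an unsaturated aldehyde, its four atoms running C2, C9, C7, O5: C2 is the methylene end, C7 the aldehyde carbon and O5 the aldehyde oxygen. In each reaction two bonds form, C2-C8 and O5-C6, and no bond breaks outright. C2-C9, C7-O5 and C8-C6 each drop to a single bond, and C9-C7 rises to a double bond. The one group changed is the group on C9: the fluoro member has a fluorine atom there, the ethyl member an ethyl group. C9 is an inner atom of the heterodiene; it gains no new partner, and it stands next to C2, which gains one. Each product has two rings: a new six-membered ring of C2, C9, C7, O5, C6 and C8, fused at C6 and C8 to the original five-membered ring. The fluorine atom or ethyl group stays on C9, now a double-bond carbon of the new ring.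

A gap is called only where it is larger than 1.0 kcal/mol; the zero of both barriers is the separated molecules; all barriers here are electronic energies from one level, B3LYP-D3(BJ)/def2-SVP; the geometries come from the gas phase for both media.

The fluoro member comes to a barrier of 19.1 kcal/mol in the gas phase, the ethyl member to one of 20.9 kcal/mol; between the two lies a gap of 1.8 kcal/mol, the fluoro member being the lower.

The barriers in a conductor-like polarizable continuum model of toluene are 19.5 kcal/mol for the fluoro member and 21.5 kcal/mol for the ethyl member: the two lie 2.0 kcal/mol apart, and the fluoro member has the lower barrier.

The change from the gas phase to the conductor-like model of toluene moves the fluoro member's barrier by +0.4 kcal/mol and the ethyl member's by +0.6 kcal/mol; the ethyl member's barrier less the fluoro member's makes a gap of +1.8 kcal/mol before the change and of +2.0 kcal/mol after, a move of 0.2 kcal/mol.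

Among 110 counted pairs that 138 reactions of the class form, the median size of a barrier's move is 0.5 kcal/mol, that of a gap's move 0.2 kcal/mol; 0.6 kcal/mol or less holds for eight of ten gaps; 65 of the pairs have a gap that is called in the gas phase: in the conductor-like model of toluene the order is kept in 63 of these, turned round in none and too close to call in 2; this pair is among those counted.

When a further pair of the class is taken up, the gap in the gas phase carries over to the conductor-like model of toluene as it is, within 0.6 kcal/mol in eight cases of ten; a barrier by itself moves by 0.5 kcal/mol in the median, at least twice as far as a gap (0.2 kcal/mol); how true the continuum model is lies outside these numbers.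

Worked on this pair: a move of 0.2 kcal/mol, within the 0.6 kcal/mol that eight of ten keep; the pair's order holds: the fluoro member has the lower barrier in the gas phase and in the conductor-like model of toluene.

How often such an estimate holds was counted on some computed cases of the class; for further cases it may hold less often.

The gas-phase barriers are better taken from ωB97M-V/def2-TZVP, which on the same geometries gives 26.9 kcal/mol for the fluoro member and 28.4 kcal/mol for the ethyl member.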